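The chloro member: `C[C:8]1=[C:3](Cl)[C:5](=O)[C:1](=[O:9])[N:7]1C>>C/[C:8]([C:3](Cl)=[C:5]=O)=[N:7]\C.[C-:1]#[O+:9]`

The trifluoromethyl member: `C[C:8]1=[C:3](C(F)(F)F)[C:5](=[O:4])[C:1](=[O:9])[N:7]1C>>C/[C:8]([C:3](C(F)(F)F)=[C:5]=[O:4])=[N:7]\C.[C-:1]#[O+:9]`

Read from left to right, both reactions drawn here are of one class: each is a loss of carbon monoxide from a pyrrole-2,3-dione to an imidoylketene.

Same in both: a five-membered ring, running N7, C1, C5, C3, C8 and back to N7. N7 carries a methyl group, and C8 carries another. C1 and C5 are neighbouring carbonyl carbons, with O9 on C1. C3 and C8 share the ring's carbon-carbon double bond. Two bonds break in both reactions: N7-C1 and C1-C5. That takes C1 out of the ring with O9 still attached. No new connection appears between atoms that were apart. The ring opens to a chain: N7-C8 rises to a double bond, C5-C3 rises to a double bond, and C3-C8 drops to a single bond. C1-O9 becomes the triple bond of the one small product, carbon monoxide.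

The one change sits on C3: a chlorine atom in the chloro member, a trifluoromethyl group in the trifluoromethyl member. The bond from C3 to that group stays intact. C3 is in neither broken bond, but it stands next to C5, which loses its bond to C1. In the open-chain product, C3 sits between the imine end, N7 and C8, and the ketene end, C5 with its oxygen.

At 1.0 kcal/mol or less a gap counts as too close to call; all barriers here are electronic energies from one level, B3LYP-D3(BJ)/def2-SVP; one set of geometries, from the gas phase, serves both media; the zero of both barriers is the reactant at its lowest located minimum.

The chloro member comes to a barrier of 51.1 kcal/mol in the gas phase, the trifluoromethyl member to one of 48.4 kcal/mol: the trifluoromethyl member has the lower barrier, by 2.7 kcal/mol.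

For the chloro member the barrier in a conductor-like polarizable continuum model of acetonitrile is 57.6 kcal/mol, for the trifluoromethyl member it is 55.5 kcal/mol; the gap is 2.1 kcal/mol, and the lower barrier is the trifluoromethyl member's.

The chloro member's barrier moves by +6.5 kcal/mol from the gas phase to the conductor-like model of acetonitrile, the trifluoromethyl member's by +7.1 kcal/mol; with its sign, as the trifluoromethyl member's barrier less the chloro member's, the gap reads -2.7 kcal/mol and then -2.1 kcal/mol: a move of 0.6 kcal/mol.

Taking the counted pairs of the class together, 202 pairs of 139 reactions, a single barrier moves by a median of 5.0 kcal/mol, the gap of a pair by a median of 0.7 kcal/mol, signs left aside; eight of ten gaps stay within 1.6 kcal/mol; where the gap is called in the gas phase, in 139 pairs, the order holds in the conductor-like model of acetonitrile in 125, turns in none and is too close to call in 14; the count takes in this pair too.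

With a further pair of the class in view, the gap in the gas phase carries over to the conductor-like model of acetonitrile as it is, within 1.6 kcal/mol in eight cases of ten; a single barrier is another matter: its median move, 5.0 kcal/mol, is at least twice the gap's, 0.7 kcal/mol; what is counted is what the change of medium does to a pair's gap, not the error of the continuum model.

This pair's gap moves by 0.6 kcal/mol, within the allowance of 1.6 kcal/mol; the order of the two holds, with the trifluoromethyl member the lower in the gas phase as in the conductor-like model of acetonitrile.

How often such an estimate holds was counted on some computed cases of the class; for further cases it may hold less often.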